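Let us start at the board with the reaction as drawn: `[N-:5]=[N+:3]=[O:1].C[C:8](C)=[CH:7]C1CCC1>>C[C:8]1(C)[N:5]=[N:3][O:1][C@@H:7]1C1CCC1`. C8 carries two methyl groups. C7, its partner in the double bond, carries one hydrogen and a four-membered carbon ring. In the other molecule, a chain of three atoms, O1 stands at one end and N5 at the other, with the formal minus charge on N5 and the formal plus charge on N3 in the middle. Two bonds form, O1-C7 and N5-C8. C7-C8 drops to a single bond, and so does O1-N3. The product is a five-membered ring with both methyl groups on C8 and the four-membered ring on C7.

The step drawn here, read from left to right, is a 1,3-dipolar cycloaddition of nitrous oxide to an alkene.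

At the saddle point, the reacting atoms form a ring of five atoms. We have that saddle point and the minima on both sides as optimised at B3LYP-D3(BJ)/def2-SVP in the gas phase, and every other level we discuss is a single point on those geometries. So what are our open questions? How high is the barrier at the geometry's own level, and what does each other level give for it?

Barriers are counted from the separated molecules; unless something else is named they are given in electronic energy, in the gas phase, at B3LYP-D3(BJ)/def2-SVP. For the geometry's own level, the calculation gives a 22.5 kcal/mol barrier at B3LYP-D3(BJ)/def2-SVP in the gas phase, in electronic energy, above the separated molecules. The step comes with a -10.2 kcal/mol reaction energy at B3LYP-D3(BJ)/def2-SVP in the gas phase, in electronic energy, between the separate, relaxed molecules of the two sides.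

Now we take the dispersion term away. We then have a 29.1 kcal/mol barrier at B3LYP/def2-SVP//B3LYP-D3(BJ)/def2-SVP in the gas phase, in electronic energy, above the separated molecules. The reaction comes out as a -3.5 kcal/mol reaction energy at B3LYP/def2-SVP//B3LYP-D3(BJ)/def2-SVP in the gas phase, in electronic energy, between the separate, relaxed molecules of the two sides. At B3LYP-D3(BJ)/def2-SVP, in electronic energy, the D3(BJ) dispersion term lowers the barrier, counted from the separated molecules, by 6.6 kcal/mol.

Next, what happens when we put the dispersion term back and change the basis set alone? On the same geometries we now have a 20.6 kcal/mol barrier at B3LYP-D3(BJ)/6-31G(d)//B3LYP-D3(BJ)/def2-SVP in the gas phase, in electronic energy, above the separated molecules. For the whole step we read a -14.3 kcal/mol reaction energy at B3LYP-D3(BJ)/6-31G(d)//B3LYP-D3(BJ)/def2-SVP in the gas phase, in electronic energy, between the separate, relaxed molecules of the two sides. In electronic energy in the gas phase, the change from B3LYP-D3(BJ)/def2-SVP to B3LYP-D3(BJ)/6-31G(d)//B3LYP-D3(BJ)/def2-SVP lowers the barrier, counted from the separated molecules, by 1.9 kcal/mol.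

That leaves two levels, each with another functional and another basis set. Take the first of them: here we find a 26.2 kcal/mol barrier at PBE0-D3(BJ)/def2-TZVP//B3LYP-D3(BJ)/def2-SVP in the gas phase, in electronic energy, above the separated molecules. Its counterpart for the whole step is a -11.9 kcal/mol reaction energy at PBE0-D3(BJ)/def2-TZVP//B3LYP-D3(BJ)/def2-SVP in the gas phase, in electronic energy, between the separate, relaxed molecules of the two sides. In electronic energy in the gas phase, the change from B3LYP-D3(BJ)/def2-SVP to PBE0-D3(BJ)/def2-TZVP//B3LYP-D3(BJ)/def2-SVP raises the barrier, counted from the separated molecules, by 3.7 kcal/mol.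

And the last one? The calculation has a 31.1 kcal/mol barrier at ωB97X-D/def2-TZVP//B3LYP-D3(BJ)/def2-SVP in the gas phase, in electronic energy, above the separated molecules. Beside it stands a -10.4 kcal/mol reaction energy at ωB97X-D/def2-TZVP//B3LYP-D3(BJ)/def2-SVP in the gas phase, in electronic energy, between the separate, relaxed molecules of the two sides. In electronic energy in the gas phase, the change from B3LYP-D3(BJ)/def2-SVP to ωB97X-D/def2-TZVP//B3LYP-D3(BJ)/def2-SVP raises the barrier, counted from the separated molecules, by 8.6 kcal/mol.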